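In `O=[C:7]1[CH:6]=[C:8](F)[CH2:2]1>>O=[C:7]=[CH:6][C:8](F)=[CH2:2]` exactly one bond has to break, C7-C2, and no pair of atoms that stands apart in the reactant ends up bonded. The drawn reactant is a ring of four carbon atoms. Around the ring the atoms run C7, C6, C8, C2, with a double bond between C6 and C8. C7 carries the carbonyl oxygen, C6 bears the one vinylic hydrogen, the fluorine stands on C8, and C2 is the methylene carbon. With C7-C2 lost, C7-C6 rises to a double bond, C8-C2 rises to a double bond, and C6-C8 drops to a single bond. The product is an open chain of four carbons, with the oxygen at one terminus and the methylene group at the other. The step drawn here, read from left to right, is an electrocyclic ring opening of a cyclobutenone to a vinylketene.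

How high is the saddle point between the ring and the chain? Is that height one number, or does it depend on how it is quoted? And where does the chain lie against the ring?

A height needs a convention: unless something else is named, an energy here is an electronic energy at ωB97M-V/def2-TZVP on geometries from B3LYP-D3(BJ)/def2-SVP in the gas phase and a barrier is counted from the reactant at its lowest located minimum. The calculation gives the ring opening a 24.6 kcal/mol barrier at ωB97M-V/def2-TZVP//B3LYP-D3(BJ)/def2-SVP in the gas phase, in electronic energy, above the reactant at its lowest located minimum.

The structures can stay fixed while their energies are evaluated anew. On the geometries optimised at B3LYP-D3(BJ)/def2-SVP, the saddle point's and those of the minima on both sides, the barrier in electronic energy above the reactant at its lowest located minimum in the gas phase comes to 21.9 kcal/mol at B3LYP-D3(BJ)/def2-SVP, 24.4 kcal/mol at M06-2X/def2-TZVP, 25.8 kcal/mol at ωB97X-D/6-311+G(d,p), 25.4 kcal/mol at ωB97X-D/def2-TZVP and 24.6 kcal/mol at ωB97M-V/def2-TZVP. How far does each of these stand from the value belonging to the level that supplied the geometries? Going from B3LYP-D3(BJ)/def2-SVP to M06-2X/def2-TZVP//B3LYP-D3(BJ)/def2-SVP, in electronic energy in the gas phase, raises the barrier, counted from the reactant at its lowest located minimum, by 2.5 kcal/mol. With the same reference, going from B3LYP-D3(BJ)/def2-SVP to ωB97X-D/6-311+G(d,p)//B3LYP-D3(BJ)/def2-SVP, in electronic energy in the gas phase, raises the barrier, counted from the reactant at its lowest located minimum, by 3.9 kcal/mol, and going from B3LYP-D3(BJ)/def2-SVP to ωB97X-D/def2-TZVP//B3LYP-D3(BJ)/def2-SVP, in electronic energy in the gas phase, raises the barrier, counted from the reactant at its lowest located minimum, by 3.5 kcal/mol.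

A further question concerns the surroundings: what happens to the barrier when the molecule sits in a model solvent? Going from the gas phase to a conductor-like polarizable continuum model of acetonitrile at B3LYP-D3(BJ)/def2-SVP, in electronic energy, raises the barrier, counted from the reactant at its lowest located minimum, by 1.9 kcal/mol. With a second model of the same solvent, going from the gas phase to the SMD (solvation model based on density) continuum model of acetonitrile at B3LYP-D3(BJ)/def2-SVP, in electronic energy, raises the barrier, counted from the reactant at its lowest located minimum, by 2.7 kcal/mol. For a different solvent, going from the gas phase to the SMD (solvation model based on density) continuum model of toluene at B3LYP-D3(BJ)/def2-SVP, in electronic energy, raises the barrier, counted from the reactant at its lowest located minimum, by 2.0 kcal/mol.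

Where does the step lead? The opening shows a -2.9 kcal/mol reaction energy at B3LYP-D3(BJ)/def2-SVP in the gas phase, in electronic energy, between the minima at the two ends of the path. The step ends with a -1.3 kcal/mol reaction energy at ωB97M-V/def2-TZVP//B3LYP-D3(BJ)/def2-SVP in the gas phase, in electronic energy, between the minima at the two ends of the path.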